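`CN(C)C(=O)[N-:1]/[N+:4](C)=[N:5]/C.FC(F)(F)[C:8]#[CH:6]`

The ring in which the bonds change has five atoms, N1, N4, N5, C6 and C8, and the step that closes it is drawn as `CN(C)C(=O)[N-:1]/[N+:4](C)=[N:5]/C.FC(F)(F)[C:8]#[CH:6]>>CN(C)C(=O)[N:1]1[N:4](C)[N:5](C)[CH:6]=[C:8]1C(F)(F)F`.

The step drawn here, read from left to right, is a 1,3-dipolar cycloaddition of an azimine to an alkyne.

What are the two molecules on the left? The azimine is a chain of three nitrogens, N1, N4 and N5, with a formal negative charge on N1 and a formal positive charge on N4; a double bond joins N4 to N5. The alkyne has a triple bond between C6 and C8.

What sits at the reacting atoms? N1 bears the dimethylcarbamoyl group, through that group's carbonyl carbon, and N5 bears a methyl group, as does N4. C6 bears a hydrogen, and C8 bears the trifluoromethyl group.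

Which bonds are new? Two bonds form. N5-C6 joins the methyl-bearing end of the nitrogen chain to the hydrogen-bearing carbon of the alkyne, and N1-C8 joins the carbamoyl-bearing end to the carbon with the trifluoromethyl group.

Which bonds are gone? No bond is drawn as broken outright. N5-N4 drops to a single bond, and C6-C8 drops from a triple to a double bond.

What stands on the right? One molecule, `CN(C)C(=O)N1C(C(F)(F)F)=CN(C)N1C`, with three nitrogens in a row and two carbons in its ring, and with no formal charge on any atom.

In this class two molecules become one; geometries, harmonic frequencies and energies are all computed at B3LYP-D3(BJ)/def2-SVP in the gas phase; both reaction energies are taken between the separate, relaxed molecules of the two sides, the reactant side's energy being taken off the product side's.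

This step's reaction energy is -61.8 kcal/mol in electronic energy and -57.8 kcal/mol with zero-point energy: a correction of +4.0 kcal/mol.

Zero-point energy is what vibrations hold even at absolute zero; one molecule made from two has more vibrations than the two had together.

Over all 22,029 computed steps in which two molecules become one, whatever their class, none larger than 28 non-hydrogen atoms, the corrections have their median at +4.5 kcal/mol; +3.4 kcal/mol to +5.6 kcal/mol holds four in five; where no class is known, add 4.5 kcal/mol to the electronic reaction energy and keep a margin of 1.1 kcal/mol. That count is mostly of cycloadditions, though, and a whole class of any kind can lie outside its margin.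

Set apart as this class, 413 counted steps show a median correction of +4.1 kcal/mol, with +3.6 kcal/mol to +4.5 kcal/mol for four in five; this step lies inside that range.

With the class known, add 4.1 kcal/mol to a further step's electronic reaction energy to get the one with zero-point energy, with a margin of 0.5 kcal/mol, as far as that range reaches from the median; it is the correction's spread that the margin measures: how accurate the reaction energy is at this level is another matter.

For this step the coarser estimate is -57.3 kcal/mol, the computed value -57.8 kcal/mol: 0.5 kcal/mol away, inside the coarser rule's margin of 1.1 kcal/mol.

By the class's median, -61.8 kcal/mol plus 4.1 kcal/mol, the estimate for this step is -57.7 kcal/mol: a gap of 0.1 kcal/mol to the computed -57.8 kcal/mol, inside the class's margin of 0.5 kcal/mol; the nearer estimate is the class's.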